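Which bonds have to be made and which broken, by their atom labels? Read them off the step as drawn: `C[CH2:1][OH:6].Fc1cc(F)cc(C[CH:9]=[O:3])c1>>C[CH:1]=[O:6].Fc1cc(F)cc(C[CH2:9][OH:3])c1`. The step drawn here, read from left to right, is an uncatalysed transfer of two hydrogens from an alcohol to a carbonyl group. Your list has four entries: H1-C9 and H6-O3 form, while H1-C1 and O6-H6 break. Who stands on the left? The alcohol is ethanol: C1 carries a methyl group, H1, a second hydrogen and O6, and O6 carries H6. And the carbonyl partner? It is an aldehyde: C9 is double-bonded to O3, carries one hydrogen and is joined to a methylene group. That methylene group stands on a benzene ring with a fluorine at each of the two positions meta to it, and five bonds separate C9 from each fluorine. What passes where? H1 passes from C1 to C9, and H6 passes from O6 to O3. C1-O6 rises to a double bond, and C9-O3 drops to a single bond. On the right you have acetaldehyde, with C1 as its carbonyl carbon and one hydrogen on it. Beside it stands the new alcohol, in which C9 bears two hydrogens, the former H1 among them, and O3 bears the former H6.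

The barriers told here are electronic energies, all at B3LYP-D3(BJ)/def2-SVP; every barrier is taken from the separated molecules; every structure stays as optimised in the gas phase; a solvent model changes the energy alone. From the gas phase to a conductor-like polarizable continuum model of toluene this step's barrier goes from 17.1 kcal/mol to 18.8 kcal/mol: the change of medium shifts the barrier by +1.7 kcal/mol. With 249 steps of this class counted, the same change of medium shifts the barrier by +1.4 kcal/mol in the median, and by +1.0 kcal/mol to +1.7 kcal/mol in eight of ten; this step is one of the counted; it lies at the upper edge of that span. Should a further step of the class come up, the barrier in the gas phase plus 1.4 kcal/mol serves as the estimate of the one in the conductor-like model of toluene; the margin on that is 0.4 kcal/mol, the farthest that the span runs from its median; the margin is as wide as the shift scatters in the class and says nothing of a model's accuracy. This step's barrier by the rule is 17.1 kcal/mol plus 1.4 kcal/mol, which is 18.5 kcal/mol, while the conductor-like model of toluene gives 18.8 kcal/mol; the two lie 0.3 kcal/mol apart, inside the margin; with nothing added the gap would be 1.7 kcal/mol. On the same geometries the more reliable ωB97M-V/def2-TZVP gives this step a gas-phase barrier of 26.3 kcal/mol.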